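`N#Cc1cccc([N:1]2[CH2:8][C:9]2(C#N)C#N)c1>>N#Cc1cccc([N+:1](=[CH2:8])[C-:9](C#N)C#N)c1`

`N#C[C:9]1(C#N)[CH2:8][N:1]1c1c(F)c(F)c(F)c(F)c1F>>N#C[C-:9](C#N)[N+:1](c1c(F)c(F)c(F)c(F)c1F)=[CH2:8]`

As drawn, from left to right, either reaction is a ring opening of an aziridine to an azomethine ylide.

The single change between the two structures is the group on N1: the 3-cyanophenyl member carries a 3-cyanophenyl ring at that nitrogen, the pentafluorophenyl member a pentafluorophenyl ring. Each reactant is an aziridine, a three-membered ring of N1, C8 and C9. C8 is a methylene carbon with two hydrogens; C9 has no hydrogen and bears two cyano groups. In the 3-cyanophenyl member the benzene ring has a cyano group of its own, meta to the ring carbon bonded to N1, and four hydrogens. In the pentafluorophenyl member the five ring carbons other than that one each bear a fluorine. In both reactions C9-C8, the ring bond between the two carbons, breaks, and no bond forms. N1 stays bonded to both carbons, so the three-membered ring opens to a chain of three atoms with the nitrogen in the middle. N1-C8 rises to a double bond. The changed group sits directly on N1, which is bonded to both ends of the breaking bond and is itself an end of the new double bond; it stands on neither C8 nor C9. Each product is an azomethine ylide with a formal positive charge on N1 and a formal negative charge on C9, which still bears its two cyano groups, and the benzene ring stays on N1 with all its substituents.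

Which barrier is the lower is said only for gaps over 1.0 kcal/mol; electronic energy and the level B3LYP-D3(BJ)/def2-SVP apply to every barrier here; the zero of both barriers is the reactant at its lowest located minimum; the energies in both media rest on the geometries optimised in the gas phase. For the 3-cyanophenyl member the barrier in the gas phase is 25.2 kcal/mol, for the pentafluorophenyl member it is 29.2 kcal/mol; the gap is 4.0 kcal/mol, and the lower barrier is the 3-cyanophenyl member's. In a conductor-like polarizable continuum model of toluene one finds a barrier of 24.2 kcal/mol for the 3-cyanophenyl member and of 27.7 kcal/mol for the pentafluorophenyl member: the 3-cyanophenyl member has the lower barrier, by 3.5 kcal/mol. The change from the gas phase to the conductor-like model of toluene moves the 3-cyanophenyl member's barrier by -1.0 kcal/mol and the pentafluorophenyl member's by -1.5 kcal/mol; the gap, the pentafluorophenyl member's barrier less the 3-cyanophenyl member's, goes from +4.0 kcal/mol to +3.5 kcal/mol: a move of 0.5 kcal/mol. With 90 pairs of 50 reactions of this class counted, barriers move by 0.9 kcal/mol in the median, gaps by 0.1 kcal/mol, each taken without its sign; in eight of ten pairs the gap moves by 0.1 kcal/mol at most; among the 16 pairs with a called gap in the gas phase the order is the same in the conductor-like model of toluene for 15, the other way round for none and too close to call for 1; this pair is one of those counted. As for a further pair of this class, the gap in the gas phase stands for the gap in the conductor-like model of toluene, give or take 0.1 kcal/mol in eight cases of ten; a barrier by itself moves by 0.9 kcal/mol in the median, at least twice as far as a gap (0.1 kcal/mol); these numbers are on the change of medium alone, not on how true the continuum model is. The gap of this pair moves by 0.5 kcal/mol, which lies beyond the 0.1 kcal/mol that covers eight cases of ten; the 3-cyanophenyl member has the lower barrier in the gas phase and in the conductor-like model of toluene alike: the order holds.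

How often such an estimate holds was counted on some computed cases of the class; for further cases it may hold less often.

B3LYP-D3(BJ)/def2-SVP puts the gas-phase barriers too low: on the same geometries ωB97M-V/def2-TZVP gives 33.4 kcal/mol for the 3-cyanophenyl member and 38.5 kcal/mol for the pentafluorophenyl member.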